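Which groups sit on or next to the reacting atoms? The step as drawn is `CCC[C@@H]1C[C@@H:9]2[CH:6]=[CH:7][C@H:5]1[N:3]=[N:8]2>>CCC[C@@H]1C[CH:9]=[CH:6][CH:7]=[CH:5]1.[N:8]#[N:3]`. C5 and C9 are the two bridgeheads of the bicycle. C5 carries N3 and C9 carries N8, and a double bond joins the two nitrogens. A second bridge holds the double bond between C6 and C7. The third bridge is a methylene group on C9 and a ring carbon next to C5, and that ring carbon bears the propyl group.

Which bonds have to change? C9-N8 breaks and N3-C5 breaks, which sets N3 and N8 free as `N#N`. C9-C6 rises to a double bond, C5-C7 rises to a double bond, and C7-C6 drops to a single bond. The ring of `CCC[C@H]1C=CC=CC1` carries the resulting diene.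

As drawn, from left to right, this step is a retro-Diels-Alder loss of dinitrogen from the bridged adduct of an azine and an alkene or allene.

What would one expect from the structures alone? The forecaster reasoned that dinitrogen was an extremely stable fragment to release. It expected the product to gain a conjugated diene in place of a bicyclic framework with a weak azo bond. The forecaster judged that the two lost carbon-nitrogen single bonds would be more than repaid by the nitrogen-nitrogen triple bond and two new carbon-carbon pi bonds. The forecaster expected a strongly exothermic reaction. The barrier should be kept down by the strengthening nitrogen-nitrogen bond and by diene conjugation already present at the transition state. The forecaster reasoned that breaking two carbon-nitrogen bonds at once would still cost something.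

How high is the barrier in the calculation? Unless something else is named, an energy here is an electronic energy at ωB97M-V/def2-TZVP on geometries from B3LYP-D3(BJ)/def2-SVP in the gas phase and a barrier is counted from the reactant at its lowest located minimum. The calculation finds a 10.3 kcal/mol barrier in electronic energy above the reactant at its lowest located minimum at ωB97M-V/def2-TZVP//B3LYP-D3(BJ)/def2-SVP in the gas phase. The blind forecast of 23.0 kcal/mol for the barrier in electronic energy above the reactant at its lowest located minimum at ωB97M-V/def2-TZVP//B3LYP-D3(BJ)/def2-SVP in the gas phase came out 12.7 kcal/mol too high.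

What becomes of that figure in the other kinds of energy? Zero-point energy brings an 8.4 kcal/mol barrier in electronic energy with zero-point energy above the reactant at its lowest located minimum at ωB97M-V/def2-TZVP//B3LYP-D3(BJ)/def2-SVP in the gas phase. Enthalpy comes with an 8.7 kcal/mol barrier in enthalpy above the reactant at its lowest located minimum at ωB97M-V/def2-TZVP//B3LYP-D3(BJ)/def2-SVP in the gas phase.

The free energy of activation is the difference in free energy between the saddle point and the reactant, the quantity that enters the rate of the step. The harmonic treatment yields an 8.1 kcal/mol barrier in free energy (harmonic, 1 atm) above the reactant at its lowest located minimum at ωB97M-V/def2-TZVP//B3LYP-D3(BJ)/def2-SVP in the gas phase. Its counterpart in the other standard state is an 8.1 kcal/mol barrier in free energy (harmonic, 1 M) above the reactant at its lowest located minimum at ωB97M-V/def2-TZVP//B3LYP-D3(BJ)/def2-SVP in the gas phase. The low modes after Grimme bring an 8.2 kcal/mol barrier in free energy (low modes after Grimme, 1 atm) above the reactant at its lowest located minimum at ωB97M-V/def2-TZVP//B3LYP-D3(BJ)/def2-SVP in the gas phase, and in the other standard state an 8.2 kcal/mol barrier in free energy (low modes after Grimme, 1 M) above the reactant at its lowest located minimum at ωB97M-V/def2-TZVP//B3LYP-D3(BJ)/def2-SVP in the gas phase.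

What do other levels give on the same geometries? With the saddle point and the minima on both sides kept as optimised at B3LYP-D3(BJ)/def2-SVP, the barrier in electronic energy above the reactant at its lowest located minimum in the gas phase comes to 6.8 kcal/mol at B3LYP-D3(BJ)/def2-SVP, 5.5 kcal/mol at B3LYP-D3(BJ)/def2-TZVP, 9.7 kcal/mol at M06-2X/6-31G(d), 10.6 kcal/mol at ωB97X-D/def2-TZVP and 10.3 kcal/mol at ωB97M-V/def2-TZVP. Each shift starts from the level of the geometries. Going from B3LYP-D3(BJ)/def2-SVP to B3LYP-D3(BJ)/def2-TZVP//B3LYP-D3(BJ)/def2-SVP, in electronic energy in the gas phase, lowers the barrier, counted from the reactant at its lowest located minimum, by 1.3 kcal/mol. Likewise, going from B3LYP-D3(BJ)/def2-SVP to M06-2X/6-31G(d)//B3LYP-D3(BJ)/def2-SVP, in electronic energy in the gas phase, raises the barrier, counted from the reactant at its lowest located minimum, by 2.9 kcal/mol. In the same way, going from B3LYP-D3(BJ)/def2-SVP to ωB97X-D/def2-TZVP//B3LYP-D3(BJ)/def2-SVP, in electronic energy in the gas phase, raises the barrier, counted from the reactant at its lowest located minimum, by 3.8 kcal/mol.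

Where does the step lead? The path closes with a reaction energy that comes to -38.6 kcal/mol in electronic energy between the minima at the two ends of the path at ωB97M-V/def2-TZVP//B3LYP-D3(BJ)/def2-SVP in the gas phase. The same path has a reaction energy that comes to -36.5 kcal/mol in electronic energy between the minima at the two ends of the path at B3LYP-D3(BJ)/def2-SVP in the gas phase. The products show a reaction energy that comes to -37.0 kcal/mol in electronic energy between the separate, relaxed molecules of the two sides at ωB97M-V/def2-TZVP//B3LYP-D3(BJ)/def2-SVP in the gas phase. The blind forecast of -46.0 kcal/mol for the reaction energy in electronic energy between the separate, relaxed molecules of the two sides at ωB97M-V/def2-TZVP//B3LYP-D3(BJ)/def2-SVP in the gas phase came out 9.0 kcal/mol too low.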